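The bonds at stake in `COC(=O)[c:5]1o[cH:6][cH:7][cH:3]1.Fc1cccc([CH:9]=[O:8])c1>>COC(=O)[C@@:5]12O[C@@H:6]([CH:7]=[CH:3]1)[C@@H:9](c1cccc(F)c1)[O:8]2` are C6-C9 and C5-O8, the two that form. C9-O8 drops to a single bond. In the five-membered ring, C7-C3 rises to a double bond, while C6-C7 and C3-C5 drop to single bonds. At the transition state the reacting atoms form a ring of six atoms, endo in shape. The step drawn here, read from left to right, is a hetero-Diels-Alder reaction of a diene with a heterodienophile.

What has to be known before anyone quotes a barrier for this step? Which kind of energy is meant? From which zero is it counted? Does one saddle point carry one number, or several? A convention has to be fixed before any of these can be answered. Unless the sentence names something else, read every energy as electronic energy at ωB97M-V/def2-TZVP on geometries from B3LYP-D3(BJ)/def2-SVP in the gas phase and every barrier as measured from the separated molecules. Read that way, the saddle point carries a barrier that comes to 27.1 kcal/mol in electronic energy above the separated molecules at ωB97M-V/def2-TZVP//B3LYP-D3(BJ)/def2-SVP in the gas phase.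

Is that bare number enough? The vibrations have to enter next, and the zero-point term comes up for inspection. With that term, the step has a barrier that comes to 28.2 kcal/mol in electronic energy with zero-point energy above the separated molecules at ωB97M-V/def2-TZVP//B3LYP-D3(BJ)/def2-SVP in the gas phase. Enthalpy is the next thing to check, and the step has a barrier that comes to 27.6 kcal/mol in enthalpy above the separated molecules at ωB97M-V/def2-TZVP//B3LYP-D3(BJ)/def2-SVP in the gas phase. What happens once free energy is asked for? The harmonic treatment brings a barrier that comes to 41.6 kcal/mol in free energy (harmonic, 1 atm) above the separated molecules at ωB97M-V/def2-TZVP//B3LYP-D3(BJ)/def2-SVP in the gas phase.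

The soft vibrations need a second look. In the treatment after Grimme, each vibration's entropy lies between that of a harmonic oscillator and that of a free rotor, the softer vibration standing closer to the rotor, while zero-point energy and enthalpy stay harmonic. That treatment brings a barrier that comes to 42.8 kcal/mol in free energy (low modes after Grimme, 1 atm) above the separated molecules at ωB97M-V/def2-TZVP//B3LYP-D3(BJ)/def2-SVP in the gas phase.

Which standard state is meant? The harmonic treatment at the other state brings a barrier that comes to 39.7 kcal/mol in free energy (harmonic, 1 M) above the separated molecules at ωB97M-V/def2-TZVP//B3LYP-D3(BJ)/def2-SVP in the gas phase. The treatment after Grimme at that state brings a barrier that comes to 40.9 kcal/mol in free energy (low modes after Grimme, 1 M) above the separated molecules at ωB97M-V/def2-TZVP//B3LYP-D3(BJ)/def2-SVP in the gas phase.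

Each of those numbers still starts from the separated molecules. Is that the zero that the question needs? The two partners also form a complex, and the path starts from it. Counted from there, the saddle point carries a barrier that comes to 35.1 kcal/mol in electronic energy above the complex of the two partners at ωB97M-V/def2-TZVP//B3LYP-D3(BJ)/def2-SVP in the gas phase. The same zero serves for a barrier that comes to 36.8 kcal/mol in free energy (low modes after Grimme, 1 M) above the complex of the two partners at ωB97M-V/def2-TZVP//B3LYP-D3(BJ)/def2-SVP in the gas phase.

How far apart do the two zeros lie? Counted from the complex of the two partners the barrier in electronic energy at B3LYP-D3(BJ)/def2-SVP in the gas phase is 11.0 kcal/mol higher than counted from the separated molecules. The depth of the complex is no sharp number here: in a double-zeta basis close partners borrow each other's basis functions, and that lowers both the complex and the transition state by a few kcal/mol against the separated molecules.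

Where does the step lead? The step shows a reaction energy that comes to 16.5 kcal/mol in electronic energy between the minima at the two ends of the path at ωB97M-V/def2-TZVP//B3LYP-D3(BJ)/def2-SVP in the gas phase. It also shows a reaction energy that comes to 26.6 kcal/mol in electronic energy between the minima at the two ends of the path at B3LYP-D3(BJ)/def2-SVP in the gas phase.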